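Study notes on a bridged lactone, read from the drawing before any number comes in.

The step: `CC[C@]1(C(=O)OC)C[C@H:7]2[CH:4]=[CH:1][C@@H:8]1[C:5](=O)[O:6]2>>O=[C:5]=[O:6].CC[C@]1(C(=O)OC)C[CH:7]=[CH:4][CH:1]=[CH:8]1`

Start at the two bridgeheads, C7 and C8, each with one hydrogen. C8 is bonded to the lactone carbonyl carbon C5 and to the alkene carbon C1. The ring carbon next to C8 is quaternary and carries an ethyl group and a methyl ester. C7 is bonded to the lactone oxygen O6 and to the alkene carbon C4, and its other neighbour is a ring methylene. So the bridgeheads differ: C8 holds the carbon end of the lactone, C7 the oxygen end. Three bridges of two atoms each run between C7 and C8: C1 with C4, C5 with O6, and the methylene with the quaternary carbon. Any two of these bridges close a six-membered ring with the bridgeheads.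

As drawn, from left to right, this step is a retro-Diels-Alder loss of carbon dioxide from the bicyclic adduct of a 2-pyrone and an alkene.

As drawn, two bonds break, C8-C5 and C7-O6. The bridge of C5 and O6 leaves as carbon dioxide, `O=C=O`. What stays is the diene `CC[C@@]1(C(=O)OC)[CH:8]=[CH:1][CH:4]=[CH:7]C1`, a six-membered ring with the ethyl group and the ester still on one carbon. In the drawing, C4-C7 rises to a double bond, C8-C1 rises to a double bond, C5-O6 rises to a double bond, and C1-C4 drops to a single bond.

Conventions for all that comes next: barriers are counted from the minimum at the reactant end of the path; unless something else is named they are given in electronic energy, in the gas phase, at B3LYP-D3(BJ)/def2-SVP. By bond order is meant the Wiberg bond order in the IAO basis, by charge the IAO charge.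

Now the path, and the place of the saddle point on it. Where does the transition state lie? The transition state comes at 52% of the stretch of the path in which the bonds change. Judged by how far the bond changes have come, the transition state is central.

At that saddle point the bonds to look at are C8-C5 and C7-O6. 52% into the stretch of the path in which the bonds change, the electronic energy at B3LYP-D3(BJ)/def2-SVP in the gas phase stands at 31.2 kcal/mol above the minimum at the reactant end of the path; C8-C5 is 1.78 Å long (bond order 0.60), C7-O6 is 2.23 Å long (0.25).

How high is the climb from the reactant? The calculation puts it at a barrier of 31.2 kcal/mol in electronic energy above the minimum at the reactant end of the path at B3LYP-D3(BJ)/def2-SVP in the gas phase. Beside it stands a barrier of 38.1 kcal/mol in electronic energy above the minimum at the reactant end of the path at ωB97M-V/def2-TZVP//B3LYP-D3(BJ)/def2-SVP in the gas phase.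

Back to the two breaking bonds, C8-C5 on the carbon side of the lactone and C7-O6 on the oxygen side. Do they change together, or one after the other? Along the path C8-C5 lags behind C7-O6. C7-O6 is half changed at 38% of the stretch of the path in which the bonds change, and C8-C5 is half changed at 61% of that stretch. Along the path the bonds change in one stage.

Then the atoms to watch are C5 and O6 again, the pair that leaves, with their links to C8 and C7. 99% into the stretch of the path in which the bonds change, the electronic energy at B3LYP-D3(BJ)/def2-SVP in the gas phase stands at 11.6 kcal/mol above the minimum at the reactant end of the path; C8-C5 is 2.37 Å long (bond order 0.08), C7-O6 is 2.56 Å long (0.02).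

At 99% of that stretch the path is not yet at its end: the energy there lies 17.9 kcal/mol above the minimum at the product end of the path. For the whole step the calculation gives a reaction energy of -6.3 kcal/mol in electronic energy between the minima at the two ends of the path at B3LYP-D3(BJ)/def2-SVP in the gas phase.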